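Look at the reaction as drawn and read off which groups sit on the reacting atoms: `Cl[C:9]([CH:2]=[C:8]=[O:1])=[O:5].CC(C)(C)C[C:6](C)=[O:10]>>CC(C)(C)C[C@@:6]1(C)[O:5][C:9](Cl)=[CH:2][C:8](=[O:1])[O:10]1`. The step drawn here, read from left to right, is a [4+2] cycloaddition of an alpha-oxoketene with a carbonyl compound to a 1,3-dioxin-4-one.

What is the ketene made of? C8 is the ketene carbon, double-bonded to O1 on one side and to C2 on the other. C2 carries one hydrogen and links C8 to C9. C9 is the carbon of an acid chloride: it bears the chlorine and a double bond to O5. Read along the chain and you have O5, C9, C2 and C8, four atoms with a double bond at each end.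

And the ketone? C6 is double-bonded to O10 and carries a methyl group and a methylene, and that methylene carries a tert-butyl group. These groups stay as they are in the step as drawn.

Which end meets which? Two bonds form, O5-C6 and C8-O10: the oxygen of the acid chloride attaches to the ketone carbon, and the ketone oxygen attaches to the ketene carbon. No bond breaks as drawn. C6-O10 drops to a single bond, and so do O5-C9 and C2-C8, while C9-C2 rises to a double bond.

What is new in the product? A six-membered ring of O5, C9, C2, C8, O10 and C6. C6 now bears both ring oxygens beside its methyl group and its methylene, and it is a stereocentre as drawn. C9 bears the chlorine, and C8 bears O1 as a carbonyl oxygen.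

Electronic energies in the gas phase, barriers from the complex of the two partners; both levels on geometries from B3LYP-D3(BJ)/def2-SVP. The two molecules first bind to a complex that lies 3.1 kcal/mol below them at B3LYP/def2-SVP; from the separated molecules the saddle point stands at 5.2 kcal/mol: the barriers here count from the complex, where the climb starts. The depth of the complex is no sharp number here: in a double-zeta basis close partners borrow each other's basis functions, and that lowers both the complex and the transition state by a few kcal/mol against the separated molecules. Between B3LYP/def2-SVP and B3LYP-D3(BJ)/def2-SVP this step's barrier moves by -0.8 kcal/mol: from 8.3 kcal/mol to 7.5 kcal/mol. Of its class 248 steps are computed alike: for them that move has a median of -0.7 kcal/mol, and eight of ten lie between -1.7 kcal/mol and +1.4 kcal/mol: this step lies inside that span. For a next step of this class computed alike: add the class's median to the barrier at B3LYP/def2-SVP and allow for 2.1 kcal/mol: in eight of ten or more of these steps the sum lay that near the barrier at B3LYP-D3(BJ)/def2-SVP. This step's own sum, 7.6 kcal/mol, misses its barrier at B3LYP-D3(BJ)/def2-SVP by 0.1 kcal/mol: within the allowance; taken as it is, the barrier at B3LYP/def2-SVP misses that at B3LYP-D3(BJ)/def2-SVP by 0.8 kcal/mol; this step is one of the 248 steps counted.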